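Let me read what is drawn. The ring molecule is `O=C(C(F)(F)F)[C:1]1=[CH:6]CCC1`. Its ring has five atoms, and the double bond runs between C1 and C6. C1 carries the trifluoroacetyl group, so a carbonyl carbon stands right next to a reacting atom. C6 carries one hydrogen and a ring methylene. The other molecule is diazomethane, `[CH2:7]=[N+:5]=[N-:9]`. It has a methylene carbon C7, a central N5 with the formal plus charge and a terminal N9 with the formal minus charge. Two ends, C7 and N9, have to meet two ring carbons, C1 and C6, so there are two ways to join them.

One way is `[CH2:7]=[N+:5]=[N-:9].O=C(C(F)(F)F)[C:1]1=[CH:6]CCC1>>O=C(C(F)(F)F)[C@@:1]12CCC[C@@H:6]1[CH2:7][N:5]=[N:9]2`. Here C7-C6 forms and N9-C1 forms. The carbon with the group ends up bonded to N9, and this is the trifluoroacetyl-bearing carbon at nitrogen path. The other way gives `O=C(C(F)(F)F)[C@:1]12CCC[C@H:6]1[N:9]=[N:5][CH2:7]2`. There C7-C1 forms and N9-C6 forms, and this is the trifluoroacetyl-bearing carbon at carbon path. Either way, C6-C1 drops to a single bond and C7-N5 drops to a single bond. Each product holds a new ring of five atoms, fused to the old ring at C1 and C6.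

Now I recall a forecaster who saw the structures alone. The forecaster reasoned that the trifluoroacetyl group would pull electron density out of the ring double bond. It reasoned that the depletion would be felt most at C6. The forecaster thought that C7 would be the nucleophilic end of the dipole and that C6 would be the place where a nucleophile wants to add. The forecaster argued that a small nitrogen would reach the substituted C1 at less cost than the methylene carbon C7 would. The forecaster expected that these two effects would reinforce each other. The forecaster expected that the path with C7 on C6 and N9 on C1 would have the lower barrier. It also guessed a size for the gap between the two barriers.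

What follows is electronic energy at ωB97M-V/def2-TZVP on geometries from B3LYP-D3(BJ)/def2-SVP in the gas phase, with each barrier counted from the separated molecules, wherever nothing else is named. Turning to the two barriers: the blind forecast that the trifluoroacetyl-bearing carbon at nitrogen path would have the lower barrier holds: the barrier in electronic energy above the separated molecules at ωB97M-V/def2-TZVP//B3LYP-D3(BJ)/def2-SVP in the gas phase on the trifluoroacetyl-bearing carbon at nitrogen path, 8.9 kcal/mol, is lower than that on the trifluoroacetyl-bearing carbon at carbon path, 13.1 kcal/mol. The blind forecast of 4.0 kcal/mol for the gap by which the trifluoroacetyl-bearing carbon at nitrogen path would lie below the other, both barriers taken in electronic energy above the separated molecules at ωB97M-V/def2-TZVP//B3LYP-D3(BJ)/def2-SVP in the gas phase, came out 0.2 kcal/mol too small, which counts as a hit.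

Now I walk each path to its saddle point. At each one the reacting atoms form a ring of five atoms, and the carbonyl of the trifluoroacetyl group is s-cis to the reacting C6-C1 double bond. The bond orders are of Wiberg's kind, in the IAO basis, at B3LYP-D3(BJ)/def2-SVP. I take the saddle point where N9 meets C1. It has lengths of 2.13 Å for C7-C6 and 2.57 Å for N9-C1 at the transition state of the trifluoroacetyl-bearing carbon at nitrogen path. On average the two forming bonds stand at 29% of their change in bond order. At the transition state of the trifluoroacetyl-bearing carbon at nitrogen path, C7-C6 is further along than N9-C1.

I move to the saddle point where N9 meets C6. It has lengths of 2.31 Å for C7-C1 and 2.10 Å for N9-C6 at the transition state of the trifluoroacetyl-bearing carbon at carbon path. On average the two forming bonds stand at 35% of their change in bond order.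

I commit to the verdict now. The trifluoroacetyl-bearing carbon at nitrogen path is favoured over the trifluoroacetyl-bearing carbon at carbon path, of the paths computed. In numbers, the barrier in electronic energy above the separated molecules at ωB97M-V/def2-TZVP//B3LYP-D3(BJ)/def2-SVP in the gas phase of the trifluoroacetyl-bearing carbon at carbon path lies 4.2 kcal/mol above that of the trifluoroacetyl-bearing carbon at nitrogen path.

What sets the two saddle points apart? I ask how evenly the two new bonds grow on each path. The synchronicity at the transition state of the trifluoroacetyl-bearing carbon at carbon path, 0.89, is larger than that at the transition state of the trifluoroacetyl-bearing carbon at nitrogen path, 0.60. How far have they come? The mean share of their change in bond order that the two forming bonds have made at the transition state of the trifluoroacetyl-bearing carbon at carbon path, 35%, is larger than that at the transition state of the trifluoroacetyl-bearing carbon at nitrogen path, 29%. Where does each saddle point stand along its path? The transition state is early in both paths.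

The products come next. The reaction energy in electronic energy between the separate, relaxed molecules of the two sides at ωB97M-V/def2-TZVP//B3LYP-D3(BJ)/def2-SVP in the gas phase on the trifluoroacetyl-bearing carbon at nitrogen path, -35.5 kcal/mol, and that on the trifluoroacetyl-bearing carbon at carbon path, -36.4 kcal/mol, are about the same.

One more pair of barriers remains. The barrier in electronic energy above the separated molecules at B3LYP-D3(BJ)/def2-SVP in the gas phase on the trifluoroacetyl-bearing carbon at nitrogen path, 4.8 kcal/mol, is lower than that on the trifluoroacetyl-bearing carbon at carbon path, 8.9 kcal/mol.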